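Which bonds have to be made and broken in `CC(=O)[C:1]#[N+:7][S-:6].CC(C)(C)[C:8]#[CH:9]>>CC(=O)[c:1]1[n:7][s:6][c:8](C(C)(C)C)[cH:9]1`, and how far does the barrier of this step depend on the kind of calculation?

Two bonds have to be made, C1-C9 and S6-C8, and no bond breaks outright. The step drawn here, read from left to right, is a 1,3-dipolar cycloaddition of a nitrile sulfide to an alkyne. The dipole is `CC(=O)[C:1]#[N+:7][S-:6]`, a chain of three reacting atoms: C1, N7 and S6. C1 bears an acetyl group, joined through its carbonyl carbon, and is tied to N7 by a triple bond. N7 carries the formal positive charge. S6 stands at the end of the chain, bears no further group and carries the formal negative charge. The alkyne is `[CH:9]#[C:8]C(C)(C)C`, with a triple bond between C9 and C8. It is a terminal alkyne: C9 bears one hydrogen and C8 bears a tert-butyl group.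

Each end of the dipole meets one end of the alkyne. The carbon end, C1, is joined to the hydrogen-bearing C9, and the sulfur end, S6, is joined to C8, the carbon with the tert-butyl group. N7 and S6 stay joined throughout. The product is `CC(=O)[c:1]1[cH:9][c:8](C(C)(C)C)[s:6][n:7]1`, and what is new in it is a five-membered isothiazole ring, closed by the two new bonds and free of formal charges. In a Kekulé drawing of that ring, C1-N7 and C9-C8 are double bonds where the reactants have triple bonds. The acetyl group now stands on a ring carbon, with the tert-butyl group on another.

The geometries come from B3LYP-D3(BJ)/def2-SVP; the barriers, electronic energies in the gas phase, count from the complex of the two partners. The two molecules first bind to a complex that lies 7.6 kcal/mol below them at B3LYP-D3(BJ)/def2-SVP; the saddle point lies above that complex and 0.9 kcal/mol below the separated molecules: hence the barriers here count from the complex. One caution: in a basis of this size each partner borrows the other's basis functions once the two are close, which lowers the complex and the transition state by a few kcal/mol against the separated molecules (basis-set superposition). This step's barrier reads 6.7 kcal/mol at B3LYP-D3(BJ)/def2-SVP and 7.7 kcal/mol at B3LYP-D3(BJ)/def2-TZVP, a move by +1.0 kcal/mol. The class's own record, 363 steps computed alike: a median move of +0.5 kcal/mol, eight of ten from -0.4 kcal/mol to +1.0 kcal/mol: this step lies at the upper edge of that span. The class's median move, +0.5 kcal/mol, is small: what counts on a next step of this class computed alike is the allowance: the barrier at B3LYP-D3(BJ)/def2-SVP with the median added came within 0.9 kcal/mol of the barrier at B3LYP-D3(BJ)/def2-TZVP in eight of ten or more of these steps. On this step itself 6.7 kcal/mol with the median added gives 7.2 kcal/mol, 0.5 kcal/mol from the 7.7 kcal/mol at B3LYP-D3(BJ)/def2-TZVP: within that allowance; without the median added the miss is 1.0 kcal/mol; this step is one of the 363 steps counted.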